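`CCC[C:4]([C-:1](S(C)(=O)=O)[N+:9](C)=[CH2:2])=[O:7]`

In the reactant as drawn, a methylsulfonyl group sits on the carbon C1, which is bonded to the carbonyl carbon C4 and to N9; C4 carries a propyl chain and a double bond to O7, and N9 carries a methyl group and a double bond to the methylene end C2: `CCC[C:4]([C-:1](S(C)(=O)=O)[N+:9](C)=[CH2:2])=[O:7]>>CCC[C:4]1=[C:1](S(C)(=O)=O)[N:9](C)[CH2:2][O:7]1`.

As drawn, from left to right, this step is a ring closure of an acyl azomethine ylide to a 4-oxazoline.

The left side is a single open-chain molecule with two formal charges, minus on C1 and plus on N9, and it is neutral as a whole. The right side is a single molecule with no formal charges. It holds a five-membered ring of three carbons, one nitrogen and one oxygen. The new bond is C2-O7, which joins the methylene end to the carbonyl oxygen and closes the ring. No atom leaves, and no bond of the reactant breaks outright. C4-O7 drops to a single bond, and O7 becomes a ring oxygen bonded to both C2 and C4. N9-C2 drops to a single bond, and C2 becomes a ring methylene between O7 and N9. C1-C4 rises to a double bond, which bears the methylsulfonyl group at C1 and the propyl chain at C4.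

In this class one molecule becomes another; both reaction energies are taken between the reactant and the product, each at its lowest located minimum, the reactant side's energy being taken off the product side's; the level is B3LYP-D3(BJ)/def2-SVP in the gas phase, for geometries and harmonic frequencies too; for the free energies every species is an ideal gas at 1 atm and 298.15 K; the entropy term is minus the temperature times the change of entropy, product side less reactant side, a plus sign for entropy lost. A correction of +2.2 kcal/mol leads from this step's reaction energy of -12.5 kcal/mol in electronic energy to -10.3 kcal/mol in free energy. +1.3 kcal/mol is the entropy term by itself: with the count of molecules unchanged, translation carries over and rotation nearly so; the remaining +0.9 kcal/mol of the correction comes from zero-point energy and thermal enthalpy. Over 17,607 computed steps of every class in which one molecule becomes another (up to 26 non-hydrogen atoms), +0.1 kcal/mol is the median correction, and from -1.6 kcal/mol to +3.1 kcal/mol lie four in five; where no class is known, the rule by the count of molecules adds nothing to the electronic reaction energy; keep a margin of 3.0 kcal/mol. For the 55 steps counted in this class alone the correction has a median of +1.3 kcal/mol and spans +0.8 kcal/mol to +1.8 kcal/mol in four cases of five; this step lies over that range. The class's rule gives a further step's reaction energy in free energy as its electronic reaction energy plus 1.3 kcal/mol, and its margin is 0.5 kcal/mol, the greatest distance from the median inside that range; at least four in five of the counted steps lie within it; both margins are on the correction between the two kinds of energy, neither on the level's own error. Here the rule by the count of molecules leaves -12.5 kcal/mol as it stands, and the calculation gives -10.3 kcal/mol: a gap of 2.2 kcal/mol, inside that rule's margin of 3.0 kcal/mol. By the class's median, -12.5 kcal/mol plus 1.3 kcal/mol, the estimate for this step is -11.2 kcal/mol: a gap of 0.9 kcal/mol to the computed -10.3 kcal/mol, outside the class's margin of 0.5 kcal/mol; on this step the class's rule is the closer of the two.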